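`c1ccc(C/[CH:9]=[CH:4]/[CH2:2][SiH3:8])cc1`

What does it take to hand Si8 from one carbon to another? I start with the drawing: `c1ccc(C/[CH:9]=[CH:4]/[CH2:2][SiH3:8])cc1>>c1ccc(C[C@@H:9]([SiH3:8])[CH:4]=[CH2:2])cc1`. As drawn, from left to right, this step is a 1,3-silyl shift of an allylsilane.

I read the left side. Si8 sits on C2, a methylene carbon. C2 is joined to C4, and C4 carries the double bond to C9. C9 bears a benzyl group. On the right side, Si8 sits on C9, the benzyl group stays where it was, and C2 has become a methylene end. One bond to silicon forms and one breaks. Si8-C9 forms. Si8-C2 breaks. C4-C9 drops to a single bond, and C2-C4 rises to a double bond. The phenyl ring takes no part in these changes.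

That leaves me three questions. How long are the two bonds to silicon at the saddle point? Which of them has come further? Where between the two ends does the saddle point lie?

I begin with Si8-C2 measuring 1.90 Å at the reactant end of the path, and I set beside it Si8-C9 measuring 1.91 Å at the product end of the path. Now the saddle point itself: it has lengths of 2.31 Å for Si8-C9 and 2.31 Å for Si8-C2 at the transition state and a single imaginary frequency of 443i cm-1. In that mode, Si8-C9 makes up 50% of the stretching of the two forming and breaking bonds in the imaginary mode.

Next I want a measure of progress. Bond orders are Wiberg bond orders in the IAO basis and charges are IAO charges, at B3LYP-D3(BJ)/def2-SVP. I read a bond order of 0.27 for Si8-C9 at the transition state and a bond order of 0.27 for Si8-C2. For the carbon chain I read a bond order of 1.28 for C2-C4 and a bond order of 1.28 for C4-C9. Which bond to silicon has moved further from its own starting value? Si8-C9 has made 29% of its change in bond order. Si8-C2 has made 73% of its change in bond order. Si8-C2 is further along than Si8-C9 at the transition state. The two forming and breaking bonds have made 51% of their change in bond order on average at the transition state, and the transition state is central. Is there any stop on the way? The path runs in one stage.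

What happens to the charge on the travelling atom? Si8 carries 0.63 e on Si8 at the reactant end of the path, set against 0.74 e on Si8 at the transition state. And the carbon that receives it? C9 has -0.15 e on C9 at the reactant end of the path, set against -0.27 e on C9 at the transition state.

Now I can face my opening question. Barriers are counted from the minimum at the reactant end of the path; unless something else is named they are given in electronic energy, in the gas phase, at ωB97M-V/def2-TZVP//B3LYP-D3(BJ)/def2-SVP. The calculation gives a 48.0 kcal/mol barrier in electronic energy above the minimum at the reactant end of the path at ωB97M-V/def2-TZVP//B3LYP-D3(BJ)/def2-SVP in the gas phase. Does a continuum medium move that height? Going from the gas phase to the SMD (solvation model based on density) continuum model of acetonitrile at B3LYP-D3(BJ)/def2-SVP, in electronic energy, moves the barrier, counted from the reactant at its lowest located minimum, by 0.3 kcal/mol, which counts as about the same. Where does the step end? It closes with a reaction energy of 3.4 kcal/mol in electronic energy between the minima at the two ends of the path at ωB97M-V/def2-TZVP//B3LYP-D3(BJ)/def2-SVP in the gas phase.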